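`Cl[C:8]#[N+:4][O-:1].CC[C:2](C(=O)OC)=[CH2:5]`

Two bonds have to be made: C8-C2 forms and O1-C5 forms, both in the same step. Two bonds already present change with them: C2-C5 drops to a single bond, and C8-N4 goes from the triple bond drawn in the reactant to the double bond drawn in the product. The whole step, with labels on the reacting atoms: `Cl[C:8]#[N+:4][O-:1].CC[C:2](C(=O)OC)=[CH2:5]>>CC[C@:2]1(C(=O)OC)[C:8](Cl)=[N:4][O:1][CH2:5]1`.

Now the two molecules. The smaller one is `[O-][N+]#CCl`, labelled `Cl[C:8]#[N+:4][O-:1]`. It has four heavy atoms in one chain: a chlorine on C8, then N4 with a formal plus charge, then O1 with a formal minus charge. C8 and O1 are the two ends of the three-atom unit, and each of them takes a new bond here. The chlorine is the unit's one substituent.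

The other molecule is `C=C(CC)C(=O)OC`, labelled `CC[C:2](C(=O)OC)=[CH2:5]`. Its double bond joins C2 and C5. C5 is a bare methylene end with two hydrogens. C2 has no hydrogen and carries two groups, an ethyl group and a methyl ester attached through its carbonyl carbon. As drawn, the pairing puts C2 on C8 and C5 on O1, so the carbon with the chlorine ends up directly bonded to the carbon with the ethyl and ester groups. At the saddle point the reacting atoms form a ring of five atoms.

The product is `CC[C@@]1(C(=O)OC)CON=C1Cl`, labelled `CC[C@:2]1(C(=O)OC)[C:8](Cl)=[N:4][O:1][CH2:5]1`. It is a neutral molecule with a ring of five atoms, running C2, C8, N4, O1, C5 and back to C2. C8 keeps its chlorine and N4 sits between C8 and O1. C5 is now a ring methylene between O1 and C2. C2 holds the ethyl and ester groups outside the ring, has four different neighbours, and is drawn as one configuration.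

This reaction's class has a card, which rests on 48 reactions of our own computing; each is, as drawn, a 1,3-dipolar cycloaddition of a nitrile oxide to an alkene, and has a path that joins its two ends; all of them are computed here along the path that bonds the substituted carbon of the alkene to the carbon end of the dipole, pair a nitrile oxide with a 1,1-disubstituted alkene, and vary in the group on the nitrile oxide's carbon and in the group on the acrylate carbon that bears the ester. At ωB97M-V/def2-TZVP//B3LYP-D3(BJ)/def2-SVP in the gas phase, all energies are electronic; a barrier counts from the separated molecules. The card's median barrier is 11.9 kcal/mol, and eight of ten of its barriers lie between 9.2 kcal/mol and 14.7 kcal/mol. How far such an estimate carries, the members show: left out in turn and given the median of the others, they are missed by 1.8 kcal/mol on the mean; for 58% of them the estimate lies within two kcal/mol. The card's estimate for this reaction, made without it, comes to 11.9 kcal/mol. The calculation gives a barrier of 8.0 kcal/mol. Against the card's middle eight tenths this barrier lies under the span's lower end. The estimate came out 3.9 kcal/mol too high, a miss larger than the card's mean error of 1.8 kcal/mol. At the saddle point, for C8-C2 eight of ten of the card's reactions have 2.20 Å to 2.29 Å, the card estimates 2.24 Å, and the calculation gives 2.31 Å; for O1-C5 eight of ten of the card's reactions have 2.11 Å to 2.25 Å, the card estimates 2.20 Å, and the calculation gives 2.28 Å. By how far its bonds have changed, this is an early transition state.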